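On the board we have an imine of formaldehyde whose nitrogen carries a methylene group, and that methylene carries an aldehyde. The product keeps the same atoms as a formyl-substituted iminium with a carbanionic methylene on nitrogen. Here is the whole step: `O=[CH:3][CH2:9][N:4]=[CH2:7]>>O=[CH:3][N+:4](=[CH2:7])[CH2-:9]`. The formyl group migrates: C3-N4 forms and C9-C3 breaks.

Bond by bond, the Wiberg order (IAO basis, at B3LYP-D3(BJ)/def2-SVP) at the reactant end of the path, then at the transition state, then at the product end: C3-N4 0.01, 0.70, 0.94; C9-C3 0.97, 0.50, 0.04; C7-N4 1.99, 1.65, 1.39.

C3 is the aldehyde carbon, bonded in the drawing to the methylene C9 on the left and to the nitrogen N4 on the right, and for its two bonds we see that at the transition state C3-N4, which forms, has gone through 75% of its change in bond order, the most among the bonds that form or break, and C9-C3, which breaks, through 50%, the least.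

The synchronicity at the transition state is 0.81: it is counted only over the bonds that form or break (C3-N4 and C9-C3), not over those that only change their order, and 1 would mean that all of them have gone through the same share of their change in bond order.

The IAO charges on the labelled atoms, at B3LYP-D3(BJ)/def2-SVP, in e, again at the reactant end of the path, the transition state and the product end: C9 -0.19, -0.28, -0.37; C3 0.27, 0.28, 0.35; N4 -0.25, -0.06, 0.02; C7 -0.10, -0.17, -0.36.

N4 is the imine nitrogen, drawn neutral in the starting material with C9 and C7 as its neighbours, and drawn with a formal positive charge in the product, where the formyl carbon is its third neighbour. In the calculation, on the way to the transition state N4 has become more positive by 0.19 e: the largest such shift among the labelled atoms.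

By the transition state about half of the shift in charge on the labelled atoms has taken place.

Two of the changing bonds end at N4, the new one to the formyl carbon and the double bond to the terminal methylene C7, which is drawn double on both sides of the arrow.

The Wiberg orders of an atom's own changing bonds, summed at the reactant end of the path, then at the transition state, then at the product end: N4 (C3-N4 and C7-N4): 2.00, 2.35, 2.33, with a value at the transition state that is neither its lowest nor its highest by as much as 0.10.

For the passage of the formyl group from C9 to N4, we get from the computed path a 51.8 kcal/mol barrier in electronic energy above the minimum at the reactant end of the path at ωB97M-V/def2-TZVP//B3LYP-D3(BJ)/def2-SVP in the gas phase.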